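I start with the two molecules as drawn. The diene `[CH2:2]=[CH:6][C:4](=[CH2:3])C` carries a methyl group on C4, an inner carbon. C2 and C3 are its two methylene ends. The partner `O=C1[CH:7]=[CH:1]C(=O)N1C1CC1` is a five-membered imide ring. Its alkene carbons C1 and C7 each sit next to a carbonyl group. The nitrogen bears a cyclopropyl ring.

Now the bonds. C2-C7 forms. C3-C1 forms. C6-C4 rises to a double bond. C2-C6 drops to a single bond, and C4-C3 and C7-C1 do likewise. The product is `CC1=CC[C@@H]2C(=O)N(C3CC3)C(=O)[C@@H]2C1`. At the transition state the reacting atoms form a ring of six atoms, and its shape is exo.

How high is the barrier? Which energy do I mean by that? From which starting point do I count? I fix a convention before I quote anything: barriers are counted from the separated molecules; unless something else is named they are given in electronic energy, in the gas phase, at ωB97M-V/def2-TZVP//B3LYP-D3(BJ)/def2-SVP.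

On that footing the saddle point stands as a 15.2 kcal/mol barrier in electronic energy above the separated molecules at ωB97M-V/def2-TZVP//B3LYP-D3(BJ)/def2-SVP in the gas phase.

I walk through the kinds of energy one at a time. Zero-point energy comes next, and the result is a 16.4 kcal/mol barrier in electronic energy with zero-point energy above the separated molecules at ωB97M-V/def2-TZVP//B3LYP-D3(BJ)/def2-SVP in the gas phase. Then enthalpy, where I find a 16.0 kcal/mol barrier in enthalpy above the separated molecules at ωB97M-V/def2-TZVP//B3LYP-D3(BJ)/def2-SVP in the gas phase. Then free energy, and the computed value is a 29.0 kcal/mol barrier in free energy (harmonic, 1 atm) above the separated molecules at ωB97M-V/def2-TZVP//B3LYP-D3(BJ)/def2-SVP in the gas phase.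

What happens when the low modes are treated after Grimme? The same saddle point then shows a 30.0 kcal/mol barrier in free energy (low modes after Grimme, 1 atm) above the separated molecules at ωB97M-V/def2-TZVP//B3LYP-D3(BJ)/def2-SVP in the gas phase.

One choice remains, the standard state. The standard state of a free energy for dissolved species is a fixed reference concentration for every species, in place of a fixed reference pressure. With that reference the calculation yields a 28.1 kcal/mol barrier in free energy (low modes after Grimme, 1 M) above the separated molecules at ωB97M-V/def2-TZVP//B3LYP-D3(BJ)/def2-SVP in the gas phase.

Now the starting point of the count. The two partners form a complex on the way to the saddle point. That complex is a zero of its own. Counting from it, I get an 18.2 kcal/mol barrier in electronic energy above the complex of the two partners at ωB97M-V/def2-TZVP//B3LYP-D3(BJ)/def2-SVP in the gas phase. In free energy the same zero leads to a 20.4 kcal/mol barrier in free energy (low modes after Grimme, 1 M) above the complex of the two partners at ωB97M-V/def2-TZVP//B3LYP-D3(BJ)/def2-SVP in the gas phase.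

How far apart do the two zeros lie at the level of the geometry? There, counted from the complex of the two partners the barrier in electronic energy at B3LYP-D3(BJ)/def2-SVP in the gas phase is 4.3 kcal/mol higher than counted from the separated molecules. Keep basis-set superposition in mind: with a double-zeta basis, partners that sit close use each other's basis functions, so the complex and the saddle point both come out a few kcal/mol too low relative to the separated molecules.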